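Let us put the two molecules on the board and take our time over them: `c1ccc([C:9]([CH:4]=[C:8]=[O:2])=[O:10])cc1` and `C[C:7]#[CH:6]`. In the ketene, C9 carries the phenyl ring and the acyl oxygen O10. C4 has one hydrogen and links C9 to the ketene carbon C8, and C8 carries O2. In the alkyne, C7 carries the methyl group and C6 carries a hydrogen at the end of the triple bond. Reading along the ketene, we find a chain of four atoms, O10, C9, C4 and C8, with O10 and C8 at its ends. The alkyne offers two carbons to bridge those ends, and there are two ways to pair them.

One way is the substituted carbon at ketene carbon path, `c1ccc([C:9]([CH:4]=[C:8]=[O:2])=[O:10])cc1.C[C:7]#[CH:6]>>C[c:7]1[c:8](=[O:2])[cH:4][c:9](-c2ccccc2)[o:10][cH:6]1`, where O10-C6 forms and C8-C7 forms. The other is the substituted carbon at acyl oxygen path, `c1ccc([C:9]([CH:4]=[C:8]=[O:2])=[O:10])cc1.C[C:7]#[CH:6]>>C[c:7]1[o:10][c:9](-c2ccccc2)[cH:4][c:8](=[O:2])[cH:6]1`, where O10-C7 forms and C8-C6 forms. Both products are six-membered rings, `C[c:7]1[cH:6][o:10][c:9](-c2ccccc2)[cH:4][c:8]1=[O:2]` and `C[c:7]1[cH:6][c:8](=[O:2])[cH:4][c:9](-c2ccccc2)[o:10]1`, and they differ in where the methyl group stands. Inside the old chain and the alkyne the drawn changes are common to both paths: C9-C4 rises to a double bond, O10-C9 drops to a single bond, C4-C8 drops to a single bond and C6-C7 drops to a double bond. The whole fork lies in which alkyne carbon meets which end of the chain.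

What might one say from the drawings alone? The forecaster thought that the chain would act as an oxa-diene with C8 as its electrophilic end and O10 as its nucleophilic end. The forecaster reasoned that C6 would be the nucleophilic end of the alkyne. It reasoned that the methyl group would help C7 bear positive charge. The forecaster argued that bonding C8 to C6 would leave that charge on C7, and that the rival pairing would leave it on the unsubstituted carbon C6. The forecaster expected that the substituted carbon at acyl oxygen path would have the lower barrier. It guessed a figure for the gap between the two barriers as well.

Unless something else is named, an energy here is an electronic energy at ωB97M-V/def2-TZVP on geometries from B3LYP-D3(BJ)/def2-SVP in the gas phase, and a barrier is counted from the separated molecules. On the order of the two barriers, the blind forecast that the substituted carbon at acyl oxygen path would have the lower barrier holds: the barrier in electronic energy above the separated molecules at ωB97M-V/def2-TZVP//B3LYP-D3(BJ)/def2-SVP in the gas phase on the substituted carbon at acyl oxygen path, 20.0 kcal/mol, is lower than that on the substituted carbon at ketene carbon path, 24.8 kcal/mol. The blind forecast of 4.0 kcal/mol for the gap by which the substituted carbon at acyl oxygen path would lie below the other, both barriers taken in electronic energy above the separated molecules at ωB97M-V/def2-TZVP//B3LYP-D3(BJ)/def2-SVP in the gas phase, came out 0.8 kcal/mol too small, which counts as a hit.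

The substituted carbon at acyl oxygen path is favoured over the substituted carbon at ketene carbon path, of the paths computed. In the calculation, the barrier in electronic energy above the separated molecules at ωB97M-V/def2-TZVP//B3LYP-D3(BJ)/def2-SVP in the gas phase of the substituted carbon at ketene carbon path lies 4.8 kcal/mol above that of the substituted carbon at acyl oxygen path.

Now we walk each path to its saddle point and look at the two forming bonds, one carbon-oxygen and one carbon-carbon on each path. The optimised structure on the acyl oxygen side has O10-C7 at 2.34 Å and C8-C6 at 1.98 Å at the transition state of the substituted carbon at acyl oxygen path. The ketene carbon side shows O10-C6 at 2.19 Å and C8-C7 at 2.10 Å at the transition state of the substituted carbon at ketene carbon path.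

Lengths are one measure, and bond orders are another. Bond orders are Wiberg bond orders in the IAO basis, at B3LYP-D3(BJ)/def2-SVP. How far have the forming bonds come? The mean share of their change in bond order that the two forming bonds have made at the transition state of the substituted carbon at acyl oxygen path, 24%, and that at the transition state of the substituted carbon at ketene carbon path, 24%, are about the same.

Next we ask how evenly the two forming bonds move within each saddle point. The synchronicity at the transition state of the substituted carbon at acyl oxygen path, 0.47, is smaller than that at the transition state of the substituted carbon at ketene carbon path, 0.70. On the acyl oxygen side we can also name the bond in front: C8-C6 is further along than O10-C7 at the transition state of the substituted carbon at acyl oxygen path.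

Where do the two saddle points sit along their paths? The transition state is early in both paths.

Two questions remain on the board. Here is the pair of barriers at the geometry's own level: the barrier in electronic energy above the separated molecules at B3LYP-D3(BJ)/def2-SVP in the gas phase on the substituted carbon at acyl oxygen path, 12.3 kcal/mol, is lower than that on the substituted carbon at ketene carbon path, 16.5 kcal/mol. Then we turn to the two products: the reaction energy in electronic energy between the separate, relaxed molecules of the two sides at ωB97M-V/def2-TZVP//B3LYP-D3(BJ)/def2-SVP in the gas phase on the substituted carbon at acyl oxygen path, -57.5 kcal/mol, is lower than that on the substituted carbon at ketene carbon path, -55.5 kcal/mol.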